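`O=[C:2]=[CH:5]Cl.C1COC([CH:3]=[O:4])O1>>O=[C:2]1[C@@H:5](Cl)[C@H:3](C2OCCO2)[O:4]1`

`O=[C:2]=[CH:5]F.C1COC([CH:3]=[O:4])O1>>O=[C:2]1[C@@H:5](F)[C@H:3](C2OCCO2)[O:4]1`

The two reactions drawn here belong to one class: read from left to right, each is a [2+2] cycloaddition of a ketene with a carbonyl compound to a beta-lactone.

Swap one atom and you go from one reaction to the other: the chloro member has chlorine on C5 of the ketene, and the fluoro member has fluorine there. The rest of the drawing is identical. Look at the ketene as a short chain: a terminal oxygen double-bonded to C2, and C2 double-bonded to C5, which also holds one hydrogen. The partner in both members is an aldehyde, with C3 double-bonded to O4 and holding one hydrogen. Its other substituent is a cyclic acetal, a five-membered ring of three carbons and two oxygens.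

Two bonds form in each member: C5-C3 and C2-O4. The drawing marks no bond as breaking; C5-C2 drops to a single bond and C3-O4 drops to a single bond. The halogen sits directly on C5, an atom that gains a bond, and stays on it. Each product is a beta-lactone, a four-membered ring of three carbons and one oxygen. In that ring C2 keeps its outer oxygen as the carbonyl, O4 is the ring oxygen between C2 and C3, C5 carries the halogen and a hydrogen, and C3 carries a hydrogen and the acetal ring.

All barriers here are electronic energies in the gas phase; no structure is optimised anew for either level: the geometries are those of B3LYP-D3(BJ)/def2-SVP; two barriers that lie 1.0 kcal/mol or less apart count as too close to call; the zero of both barriers is the separated molecules.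

The chloro member comes to a barrier of 10.8 kcal/mol at B3LYP-D3(BJ)/def2-SVP, the fluoro member to one of 5.8 kcal/mol; between the two lies a gap of 5.0 kcal/mol, the fluoro member being the lower.

The chloro member's barrier stands at 15.9 kcal/mol and the fluoro member's at 10.1 kcal/mol at ωB97M-V/def2-TZVP, a gap of 5.8 kcal/mol with the fluoro member as the lower.

Between B3LYP-D3(BJ)/def2-SVP and ωB97M-V/def2-TZVP the two barriers move by +5.1 kcal/mol (the chloro member) and +4.3 kcal/mol (the fluoro member); with its sign, as the fluoro member's barrier less the chloro member's, the gap reads -5.0 kcal/mol and then -5.8 kcal/mol: a move of 0.8 kcal/mol.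

For the 461 pairs counted in this class, which 357 reactions make up, the median size of a barrier's move is 4.7 kcal/mol, that of a gap's move 0.7 kcal/mol; 1.5 kcal/mol or less is the move of eight gaps in ten; 338 of the pairs have a gap that is called at B3LYP-D3(BJ)/def2-SVP: at ωB97M-V/def2-TZVP the order is kept in 306 of these, turned round in 4 and too close to call in 28; this pair is among those counted.

Where a further pair of the class comes in, the estimate of the gap at ωB97M-V/def2-TZVP is the gap at B3LYP-D3(BJ)/def2-SVP, to within 1.5 kcal/mol in eight cases of ten; a barrier by itself moves by 4.7 kcal/mol in the median, at least twice as far as a gap (0.7 kcal/mol); what is counted is what the change of level does to a pair's gap, not the error of either level.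

Worked on this pair: a move of 0.8 kcal/mol, within the allowance of 1.5 kcal/mol; and the order stands: the lower barrier is the fluoro member's at B3LYP-D3(BJ)/def2-SVP and at ωB97M-V/def2-TZVP.

How often such an estimate holds was counted on some computed cases of the class; for further cases it may hold less often.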